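In `C[C:8](C(N)=O)=[O:6].C[CH2:1][CH2:3][NH2:9]>>[NH:9]=[CH2:3].C[C:8](C(N)=O)([OH:6])[CH2:1]C`, the bonds to be made are C1-C8 and H9-O6, and the bonds to be broken are C3-C1 and N9-H9. This step is classed by the bonds that change in it: a carbon-carbon bond forms, a hydrogen-oxygen bond forms, a carbon-carbon bond breaks, a hydrogen-nitrogen bond breaks, a carbon-nitrogen single bond becomes a double bond and a carbon-oxygen double bond becomes a single bond; the other members are steps that start from two molecules, taken from a public data set and computed anew, that share this pattern. Membership goes by the changing bonds and by which of them share an atom, not by what else the molecules bear; the largest member has 10 non-hydrogen atoms. The reactant `C[C:8](=[O:6])C(N)=O` is pyruvamide, the primary amide of pyruvic acid. Its ketone carbon, C8, carries O6 by a double bond, a methyl group and the carbonyl carbon of the amide group. The reactant `C[CH2:1][CH2:3][NH2:9]` is propylamine, a straight chain of three carbons ending in an amino group. N9 is the amine nitrogen; it bears two hydrogens, one of them H9, and is bonded to the methylene carbon C3. C3 bears two hydrogens and is bonded to a second methylene carbon, C1, which carries the terminal methyl group. Neither reactant has a formal charge. H9 passes from N9 to O6, and an ethyl group, C1 with its methyl, passes from C3 to C8. C3-N9 rises to a double bond and C8-O6 drops to a single bond. At the saddle point the reacting atoms C1, C3, N9, H9, O6 and C8 form a ring of six atoms. One product is methanimine, `[CH2:3]=[NH:9]`, in which C3 bears two hydrogens and N9 bears one. The other is the tertiary alcohol `C[CH2:1][C:8](C)([OH:6])C(N)=O`, in which C8 now bears a hydroxyl group, made of O6 and the former H9, and an ethyl group beside its methyl and amide groups. Both barriers are electronic energies in the gas phase, counted from the separated molecules, on geometries from B3LYP-D3(BJ)/def2-SVP. The barrier of this step: 73.5 kcal/mol at M06-2X/def2-TZVP; 74.9 kcal/mol at ωB97M-V/def2-TZVP; the move, +1.4 kcal/mol. Its class, 98 steps computed alike, has a median of +1.6 kcal/mol for that change, with eight of ten from +0.6 kcal/mol to +2.7 kcal/mol: this step lies inside that span. Take the barrier at M06-2X/def2-TZVP of a next step computed alike and add the median of its class; the barrier at ωB97M-V/def2-TZVP should lie within 1.1 kcal/mol of that: the sum lay that near in eight of ten or more of the steps counted. This step's own barriers, 73.5 kcal/mol at M06-2X/def2-TZVP and 74.9 kcal/mol at ωB97M-V/def2-TZVP, differ by 1.4 kcal/mol; with the median added the sum reads 75.1 kcal/mol and misses by 0.2 kcal/mol: within the allowance. This step is itself among the 98 steps counted.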